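In `CCOC(=O)[C:10]1=[CH:5][CH:2]=[C:4](C)[CH2:3][S:9](=O)(=O)[CH2:8]1>>CCOC(=O)[C:10](/[CH:5]=[CH:2]\[C:4](C)=[CH2:3])=[CH2:8].O=[S:9]=O`, two methylene carbons, C3 and C8, flank the sulfur S9 in a seven-membered ring, and S9 bears two oxygens besides. C3 is bonded to C4, which carries a methyl group; C8 is bonded to C10, which carries the ethyl ester group.

What links C4 to C10 along the rest of the ring? C4 is double-bonded to C2, C2 is single-bonded to C5, and C5 is double-bonded to C10; C2 and C5 carry one hydrogen each.

As drawn, from left to right, this step is a cheletropic loss of sulfur dioxide from a 2,7-dihydrothiepine 1,1-dioxide to a hexa-1,3,5-triene whose middle double bond is cis along the chain.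

Which bonds to sulfur are lost? C3-S9 breaks and C8-S9 breaks, and S9 departs with its two oxygens as `O=S=O`.

What happens to the carbon framework between C3 and C8? C3-C4 rises to a double bond, C2-C5 rises to a double bond and C10-C8 rises to a double bond. C4-C2 drops to a single bond and C5-C10 drops to a single bond.

What is new in `CCOC(=O)[C:10](/[CH:5]=[CH:2]\[C:4](C)=[CH2:3])=[CH2:8]`? The ring has opened, and C3 and C8 stand as the two methylene ends of a chain of six carbons, each bearing two hydrogens and a double bond.

Counted from the reactant at its lowest located minimum: electronic energies, gas phase, geometries from B3LYP-D3(BJ)/def2-SVP throughout. At B3LYP/def2-SVP this step's barrier is 19.9 kcal/mol, at B3LYP-D3(BJ)/def2-SVP 21.6 kcal/mol: a move by +1.7 kcal/mol. Eight of ten of the 109 steps of its class computed alike show a move between +0.8 kcal/mol and +1.8 kcal/mol, with a median of +1.6 kcal/mol: this step lies inside that span. For a next step computed alike expect the barrier at B3LYP-D3(BJ)/def2-SVP within 0.8 kcal/mol of its barrier at B3LYP/def2-SVP plus the class's median: the sum lay that near in eight of ten or more of the steps counted. Taken as it is, this step's barrier at B3LYP/def2-SVP misses the one at B3LYP-D3(BJ)/def2-SVP by 1.7 kcal/mol; once the median is added the distance is 0.1 kcal/mol (the sum: 21.5 kcal/mol): within the allowance. This step is itself among the 109 steps counted. With the geometries unchanged, a better level, ωB97M-V/def2-TZVP, gives this step a barrier of 37.8 kcal/mol.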